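The starting structure is `CO[Si](OC)(OC)[C@@H:6]([O:1][CH:2]=[CH2:8])[CH:5]=[CH2:7]`. C6 carries the trimethoxysilyl group, the ether oxygen O1 and the vinyl carbon C5, whose double bond runs to C7. On the other side of O1 stands a second vinyl unit, C2 double-bonded to C8. Read from end to end, the chain runs C7, C5, C6, O1, C2, C8: six atoms with an alkene at each end, and the silyl group on the carbon that holds the oxygen.

The reaction as drawn is `CO[Si](OC)(OC)[C@@H:6]([O:1][CH:2]=[CH2:8])[CH:5]=[CH2:7]>>CO[Si](OC)(OC)/[CH:6]=[CH:5]\[CH2:7][CH2:8][CH:2]=[O:1]`. C8-C7 forms and O1-C6 breaks. C2-O1 rises to a double bond, C6-C5 gains double-bond character, and both C8-C2 and C5-C7 drop to a single bond.

All four paths make and break these same bonds. They differ by name: the ring of six reacting atoms at the transition state is chair or boat, and the product alkene is Z, as in `CO[Si](/C=C\CCC=O)(OC)OC`, or E, as in `CO[Si](/C=C/CCC=O)(OC)OC`.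

Which of the four should have the smallest barrier? From the structures the forecaster reasoned that a chair ring should be the better arrangement. The forecaster argued that a chair would keep the two three-atom halves staggered and that a boat would force eclipsing and bring C2 and C5 close across the ring. The forecaster expected that both chair paths would lie below both boat paths, and that this margin would exceed the effect of the silyl group's position. Within either ring shape the forecaster reasoned that the large trimethoxysilyl group should take the pseudo-equatorial place, which should give the E-alkene. The forecaster expected that the E-alkene path would lie below the Z-alkene path in each shape, which would put the chair E-alkene path lowest and the boat Z-alkene path highest of all four.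

What follows is electronic energy at ωB97M-V/def2-TZVP on geometries from B3LYP-D3(BJ)/def2-SVP in the gas phase, with each barrier counted from the reactant at its lowest located minimum, wherever nothing else is named. The blind forecast that the barriers would rise in the order the chair E-alkene path, the chair Z-alkene path, the boat E-alkene path and the boat Z-alkene path does not hold: in rising order of the barrier in electronic energy above the reactant at its lowest located minimum at ωB97M-V/def2-TZVP//B3LYP-D3(BJ)/def2-SVP in the gas phase: the chair E-alkene path, 29.7 kcal/mol, and the chair Z-alkene path, 30.3 kcal/mol, about the same; the boat Z-alkene path, 32.4 kcal/mol; the boat E-alkene path, 33.9 kcal/mol.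

Each path ends at its product. In rising order of the reaction energy in electronic energy between the reactant and the product, each at its lowest located minimum at ωB97M-V/def2-TZVP//B3LYP-D3(BJ)/def2-SVP in the gas phase: the boat E-alkene path, -21.3 kcal/mol, and the chair E-alkene path, -21.3 kcal/mol, and the boat Z-alkene path, -21.0 kcal/mol, and the chair Z-alkene path, -21.0 kcal/mol, about the same.

How far apart do the two chair paths stand? The barrier in electronic energy above the reactant at its lowest located minimum at ωB97M-V/def2-TZVP//B3LYP-D3(BJ)/def2-SVP in the gas phase of the chair E-alkene path and that of the chair Z-alkene path lie 0.6 kcal/mol apart, which counts as about the same. On this pair, the chair E-alkene path and the chair Z-alkene path lie too close to name a winner.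

How do the boat paths stand beside the chair E-alkene path? The barrier in electronic energy above the reactant at its lowest located minimum at ωB97M-V/def2-TZVP//B3LYP-D3(BJ)/def2-SVP in the gas phase of the boat Z-alkene path lies 2.7 kcal/mol above that of the chair E-alkene path. The barrier in electronic energy above the reactant at its lowest located minimum at ωB97M-V/def2-TZVP//B3LYP-D3(BJ)/def2-SVP in the gas phase of the boat E-alkene path lies 4.2 kcal/mol above that of the chair E-alkene path.

The next question concerns bonding, and by bond order is meant the Wiberg bond order in the IAO basis, at B3LYP-D3(BJ)/def2-SVP. How far has the breaking bond come at each transition state? In the calculation, in rising order of the share of its change in bond order that O1-C6 has made at the transition state: the chair Z-alkene path, 53%, and the chair E-alkene path, 54%, about the same; the boat Z-alkene path, 60%, and the boat E-alkene path, 61%, about the same.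

And the forming bond? On the chair paths, C8-C7 stands at 27% of its change in bond order at the transition state of the chair Z-alkene path, and C8-C7 stands at 25% of its change in bond order at the transition state of the chair E-alkene path. On the boat paths, C8-C7 stands at 23% of its change in bond order at the transition state of the boat Z-alkene path, and C8-C7 stands at 24% of its change in bond order at the transition state of the boat E-alkene path.

How do the two bonds compare within each chair path? At the transition state of the chair Z-alkene path, O1-C6 is further along than C8-C7, and O1-C6 is further along than C8-C7 at the transition state of the chair E-alkene path. Within each boat path, the comparison runs like this: at the transition state of the boat Z-alkene path, O1-C6 is further along than C8-C7, and at the transition state of the boat E-alkene path, C8-C7 is less advanced than O1-C6.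

Where on the path does each transition state stand? For the chair shape, the transition state of the chair Z-alkene path is early, and the transition state of the chair E-alkene path is early. For the boat shape, the transition state of the boat Z-alkene path is central, and the transition state of the boat E-alkene path is central.

Distances at the saddle points come now. For the breaking bond, in rising order of the length of O1-C6 at the transition state: the chair Z-alkene path, 1.95 Å, and the chair E-alkene path, 1.97 Å, about the same; the boat E-alkene path, 2.02 Å, and the boat Z-alkene path, 2.03 Å, about the same. For the forming bond, in rising order of the length of C8-C7 at the transition state: the chair Z-alkene path, 2.45 Å; the chair E-alkene path, 2.50 Å; the boat E-alkene path, 2.54 Å, and the boat Z-alkene path, 2.56 Å, about the same.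

Does the C8-C7 distance at the transition state go along with the barrier?

Among the four paths, in every pair that differs in both, the lower barrier in electronic energy above the reactant at its lowest located minimum at ωB97M-V/def2-TZVP//B3LYP-D3(BJ)/def2-SVP in the gas phase goes with the shorter C8-C7 distance at the transition state; in one further pair the barrier differs though that distance does not.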